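How far along its path does the saddle point of the step `C=C[C:6]#[N+:4][O-:5].C1COC([C:7]#[N:1])O1>>C=C[c:6]1[n:4][o:5][c:7](C2OCCO2)[n:1]1` lie, how does that go with the reaction energy, and does this step go with its class?

The ring of atoms in which the bonds change holds five atoms at the saddle point: C6, N4 and O5 from one reactant, C7 and N1 from the other. The reactant `C=C[C:6]#[N+:4][O-:5]` supplies the chain of C6, N4 and O5: C6 is triple-bonded to N4, N4 carries the formal positive charge, and O5, bonded to N4 alone, carries the formal negative charge. The reactant `[N:1]#[C:7]C1OCCO1` supplies the triple bond between C7 and N1. The product is `C=Cc1noc(C2OCCO2)n1`, an oxadiazole. As drawn, from left to right, this step is a 1,3-dipolar cycloaddition of a nitrile oxide to a nitrile.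

Two bonds form. C6-N1 forms between the carbon end of the nitrile oxide and the nitrogen of the nitrile. O5-C7 forms between the oxygen end of the nitrile oxide and the carbon of the nitrile. No bond is drawn as breaking: every atom of both reactants stays in the product. C6-N4 and N1-C7 are each drawn as a triple bond in the reactants and as a ring bond in the product. N4-O5 is drawn as a single bond on both sides. In the product, N1 bridges C6 and C7, and O5 bridges N4 and C7.

Now the groups at the reacting atoms. C6 bears a vinyl group, bonded through its inner carbon, and the other carbon of that group is a methylene end. The double bond of the vinyl group stands next to C6 and is drawn unchanged in the product. C7 bears a dioxolane ring, bonded through the carbon that stands between the two oxygens of that ring. This carbon also carries one hydrogen, and its two oxygens are each one bond removed from it. N4, O5 and N1 carry no group in the reactants or in the product. In the product the two groups stand on the ring carbons C6 and C7, with N1 between them.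

How far a bond has come means the share that it has made of its change in Wiberg bond order between the path's two ends; energies are electronic, at B3LYP-D3(BJ)/def2-SVP, in the gas phase, counted from the complex of the two partners. The step has a barrier of 16.5 kcal/mol and a reaction energy of -49.4 kcal/mol. The saddle point in numbers: C6-N1 2.07 Å (bond order 0.30) and O5-C7 2.17 Å (bond order 0.23). At the saddle point the two forming bonds have come 22% of their way on the mean; its class, 59 steps computed alike, has a median of 21%, with eight of ten from 19% to 23%: this step lies at the upper edge of that span, within a point of its end. Of these steps the half with a reaction energy of -52.5 kcal/mol or under has its saddle points at a median of 20%, the other half at 22%: in this class the bonds have come less far at the saddle points of the more downhill steps; this step is of the less downhill half. Over 154 classes computed alike the classes' saddle points lie at a median of 26% in the most downhill third of the classes, by their median reaction energies (-108.0 kcal/mol to -35.0 kcal/mol), of 39% in the middle third and of 51% in the third at the uphill end (-10.0 kcal/mol to +38.3 kcal/mol); this step's class, at -52.5 kcal/mol, stands in the first third; for related steps textbooks know this direction, the more downhill the earlier the saddle point, as the Hammond postulate. Eight of ten or more of the steps of this step's class keep within 2 points of its median; allow for as much on a next step of the class; less far the more downhill that next step is.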